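`CC[CH:4]=[N+:2]=[N-:9].CCO[C:7]#[CH:5]>>CCO[C:7]1=[CH:5][N:9]=[N:2][C@H:4]1CC`

`CC[CH:4]=[N+:2]=[N-:9].CC(C)[C:7]#[CH:5]>>CC[C@H:4]1[N:2]=[N:9][CH:5]=[C:7]1C(C)C`

The two reactions drawn here belong to one class: read from left to right, each is a 1,3-dipolar cycloaddition of a diazo compound to an alkyne.

The ethoxy member and the isopropyl member start from one and the same diazo compound, diazopropane: a chain of C4, N2 and N9, with an ethyl group and a hydrogen on C4, a formal positive charge on N2 and a formal negative charge on N9. Each member joins it to a terminal alkyne, in which C5 is the end carbon with its hydrogen and C7 is the inner alkyne carbon. Two new bonds form in both reactions: C4-C7 and N9-C5. C4-N2 drops to a single bond. C7-C5, drawn as a triple bond in the alkyne, is a double bond in the product. None of the drawn bonds breaks outright, so no atom leaves. The one change is the group on C7: an ethoxy group, bound through its oxygen, in the ethoxy member, and an isopropyl group, bound through its central carbon, in the isopropyl member. That group sits directly on an atom that takes on a new bond. Each product is a ring of five atoms, C4, N2, N9, C5 and C7, with double bonds N2-N9 and C5-C7 and with C4 as a saturated ring carbon bearing the ethyl group and a hydrogen.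

The barriers are told in electronic energy, all of them at B3LYP-D3(BJ)/def2-SVP; the two barriers have one kind of zero: the separated molecules; the energies in both media rest on the geometries optimised in the gas phase; gaps of 1.0 kcal/mol or less are left uncalled. In the gas phase, the ethoxy member has a barrier of 9.3 kcal/mol and the isopropyl member one of 12.3 kcal/mol: the two lie 3.0 kcal/mol apart, and the ethoxy member has the lower barrier. For the ethoxy member the barrier in a conductor-like polarizable continuum model of toluene is 10.3 kcal/mol, for the isopropyl member it is 13.0 kcal/mol: the ethoxy member has the lower one, by 2.7 kcal/mol. The ethoxy member's barrier moves by +1.0 kcal/mol from the gas phase to the conductor-like model of toluene, the isopropyl member's by +0.7 kcal/mol; the gap between the two, counted as the isopropyl member's barrier less the ethoxy member's, changes from +3.0 kcal/mol to +2.7 kcal/mol, by 0.3 kcal/mol. With 326 pairs of 312 reactions of this class counted, barriers move by 0.9 kcal/mol in the median, gaps by 0.3 kcal/mol, each taken without its sign; in eight of ten pairs the gap moves by 0.7 kcal/mol at most; of the 225 pairs whose gap is called in the gas phase, the order is kept in the conductor-like model of toluene by 211, turned round by none and too close to call for 14; the count holds this pair too. Should a further pair of this class come up, the gap in the conductor-like model of toluene is usually found within 0.7 kcal/mol of the gap in the gas phase; against a gap's 0.3 kcal/mol, a barrier's own median move is 0.9 kcal/mol: twice as much or more; the 0.7 kcal/mol comes from the spread of the gaps' moves and holds nothing of the error of the continuum model. This pair's own move of the gap, 0.3 kcal/mol, lies within the 0.7 kcal/mol of eight in ten; and the order stands: the lower barrier is the ethoxy member's in the gas phase and in the conductor-like model of toluene.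

How often such an estimate holds was counted on some computed cases of the class; for further cases it may hold less often.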